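Start at the reactant end of the path, with every bond still as drawn on the left of this scheme: `CC[N:4]=[N+:7]=[N-:6].COB(OC)[C:8]#[CH:3]>>CC[n:4]1[n:7][n:6][c:8](B(OC)OC)[cH:3]1`. The step drawn here, read from left to right, is a 1,3-dipolar cycloaddition of an azide to an alkyne.

Take the azide `CC[N:4]=[N+:7]=[N-:6]` to begin with. It is ethyl azide, a chain of three nitrogens: N4, N7 and N6. N4 carries the ethyl group through its methylene carbon and is double-bonded to N7. N7 is the middle atom, drawn with a formal plus charge, and it is double-bonded in turn to N6, the end atom, drawn with a formal minus charge. N6 carries no group.

The other molecule, `[CH:3]#[C:8]B(OC)OC`, is a terminal alkyne. Its triple bond runs between C3 and C8. C3 carries one hydrogen. C8 carries a boron atom, and that boron holds two methoxy groups through their oxygens. A synthetic chemist reading this scheme wants to know which end of the azide meets which end of the alkyne, and the labels say it.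

Two new bonds form between the molecules. N4-C3 forms, joining the nitrogen with the ethyl group to the carbon with the hydrogen. N6-C8 forms, joining the bare end nitrogen to the carbon with the boron group. Nothing breaks outright. N4-N7, N7-N6 and C3-C8 stay in the product as ring bonds, each with a reduced order.

The product `CC[n:4]1[cH:3][c:8](B(OC)OC)[n:6][n:7]1` is a triazole. Its ring runs from N4 to N7, N6, C8, C3 and back to N4. The ethyl group stays on N4, the dimethoxyboryl group stays on C8 and the hydrogen stays on C3. C3 therefore stands between the two ring atoms that carry groups, while N7 and N6 carry none. The formal charges of the azide are gone from the product as drawn. Between the two ends of the path lies the saddle point, where the reacting atoms N4, N7, N6, C8 and C3 form a ring of five atoms.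

Counted from the complex of the two partners, the energies are electronic, at B3LYP-D3(BJ)/def2-SVP in the gas phase; how far a bond has come is measured by the share made of its change in Wiberg bond order from end to end of the path. The step has a barrier of 16.3 kcal/mol and a reaction energy of -67.9 kcal/mol. At the saddle point N4-C3 measures 2.04 Å (bond order 0.35) and N6-C8 measures 2.34 Å (bond order 0.26). At the saddle point the two forming bonds have come 23% of their way on the mean; its class, 145 steps computed alike, has a median of 22%, with eight of ten from 21% to 24%: this step lies at the upper edge of that span, within a point of its end. Up to a reaction energy of -66.6 kcal/mol, their median, these steps make up the more downhill half, with saddle points at a median of 21%; the other half at 22%: within a point of each other: in this class the two halves do not part; this step is of the more downhill half. Beside two other classes computed alike, from the most downhill on, each with its median reaction energy and the median of how far the bonds have come at its saddle points: this step's own class, 145 steps: -66.6 kcal/mol, 22%; 251 steps of the kind a [2+2] cycloaddition of two ketenes to a 4-alkylidene beta-lactone (the diketene type): -30.8 kcal/mol, 33%; 34 steps of the kind a [2+2] cycloreversion of a beta-lactam to an alkene and an isocyanate: +13.8 kcal/mol, 66%. A next step of this step's class has 2 points to allow for around the class's median: eight of ten or more of its steps keep within that.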